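How high is the barrier for this step, and what does its transition state look like: `CCC(=O)[C:1]1=[CH:8][S:2][C:4](C)(C)[CH:5]=[CH:3]1>>CCC(=O)/[C:1]([CH:8]=[S:2])=[CH:3]/[CH:5]=[C:4](C)C`?

On seeing these structures, the forecaster thought S2-C4 would be a weak bond from the start, being the bond of a tertiary carbon. The step drawn here, read from left to right, is a six-electron ring opening of a 2H-thiopyran, in which the bond from sulfur to the saturated ring carbon breaks, to an open-chain thiocarbonyl compound with a cis middle double bond. Let us read the drawing slowly, atom by atom, and then come back to that line of reasoning.

The ring on the left has six members: S2, C8, C1, C3, C5 and C4. C4 carries two methyl groups, and C1 carries the propanoyl group. C8, C3 and C5 each carry one hydrogen. The ring draws its two double bonds between C1 and C8 and between C3 and C5, while S2 is bonded to C8 and C4 by single bonds. On the right the ring is gone. One bond breaks, S2-C4, and the drawing shows what the neighbouring bonds must do to keep every valence right. S2-C8 rises to a double bond, which gives the thiocarbonyl end of the chain. C4-C5 rises to a double bond, and this leaves C4 with its two methyl groups at the other end of the chain. C3-C1 rises to a double bond as well. C5-C3 drops to a single bond, and C1-C8 drops to a single bond. The propanoyl group stays on C1 throughout, and C8 keeps its hydrogen. Keep these changes in mind: they return below as numbers.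

Now back to the forecast. The forecaster expected the propanoyl group on C1 to be conjugated with the opening chain and to ease the barrier slightly. The forecaster reasoned that the carbon-sulfur double bond of the product would be a weak pi bond. The forecaster concluded that the transition state should sit central on the path. The forecaster guessed a value for the barrier, and it guessed a length for S2-C4 at the transition state as well.

Now to the calculation, and to the bond that breaks. The optimised structures have S2-C4 at 1.87 Å at the reactant end of the path and S2-C4 at 2.76 Å at the transition state. The forecast of 2.35 Å for S2-C4 is 0.41 Å shorter than the calculated value.

The path runs in one stage, and the saddle point on it carries a single imaginary frequency of 183i cm-1.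

Next come the bonds of the ring. Bond orders are Wiberg bond orders in the IAO basis and charges are IAO charges, at B3LYP-D3(BJ)/def2-SVP. The transition state shows S2-C8 with a bond order of 1.66 at the transition state, C4-C5 with a bond order of 1.50 and C3-C1 with a bond order of 1.41. In the same structure stand C5-C3 with a bond order of 1.35 and C1-C8 with a bond order of 1.25. For the breaking bond, the saddle point has S2-C4 with a bond order of 0.21, and S2-C4 stands at 81% of its change in bond order. As for where the transition state stands on the path, the blind forecast that the transition state would be central does not hold: this is a late transition state.

Where does the charge sit? On the sulfur the calculation has 0.21 e on S2 at the reactant end of the path and -0.05 e on S2 at the transition state. The carbon across the breaking bond has -0.01 e on C4 at the reactant end of the path and 0.14 e on C4 at the transition state.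

That leaves the question you asked first, how high the barrier is. Here the level is ωB97M-V/def2-TZVP//B3LYP-D3(BJ)/def2-SVP in the gas phase, energies are told in free energy (harmonic, 1 M) and a barrier is measured from the minimum at the reactant end of the path, save where something else is named. The whole step carries a reaction energy that comes to 23.6 kcal/mol between the minima at the two ends of the path, in free energy (harmonic, 1 M) at ωB97M-V/def2-TZVP//B3LYP-D3(BJ)/def2-SVP in the gas phase. On the medium, at B3LYP-D3(BJ)/def2-SVP, in electronic energy, a conductor-like polarizable continuum model of acetonitrile in place of the gas phase lowers the barrier, counted from the reactant at its lowest located minimum, by 1.1 kcal/mol. At B3LYP-D3(BJ)/def2-SVP, in electronic energy, a conductor-like polarizable continuum model of toluene in place of the gas phase moves the barrier, counted from the reactant at its lowest located minimum, by 0.5 kcal/mol: the two values count as about the same.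

Now the gas phase again, and the barrier you asked about. Level after level on the same structures (the saddle point and the minima on both sides, from B3LYP-D3(BJ)/def2-SVP), the barrier in free energy (harmonic, 1 M) above the minimum at the reactant end of the path in the gas phase reads 21.3 kcal/mol at B3LYP-D3(BJ)/def2-SVP, 28.0 kcal/mol at M06-2X/def2-TZVP, 26.6 kcal/mol at ωB97X-D/6-311+G(d,p), 26.9 kcal/mol at ωB97X-D/def2-SVP and 29.2 kcal/mol at ωB97M-V/def2-TZVP. The blind forecast of 27.0 kcal/mol for the barrier in free energy (harmonic, 1 M) above the minimum at the reactant end of the path at ωB97M-V/def2-TZVP//B3LYP-D3(BJ)/def2-SVP in the gas phase lies 2.2 kcal/mol under the calculated value.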